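What does it take to go through `Brc1ccc([C:4](/[CH:9]=[CH:1]\[CH3:3])=[O:2])cc1>>Brc1ccc(/[C:4](=[CH:9]/[CH:1]=[CH2:3])[OH:2])cc1`, and what does the transition state look like?

On seeing the two structures the forecaster reasoned that H3 would have to be shared between C3 and O2 on its way across. Let us read the drawings with the same patience. On the left, the methyl carbon C3 sits on the alkene carbon C1, and C1 is double-bonded to C9. C9 is joined to the carbonyl carbon C4, and C4 carries O2 and a bromophenyl ring. On the right, O2 carries the former H3 and C3 has become a methylene end. So H3-C3 breaks and H3-O2 forms. Along the chain, C3-C1 rises to a double bond, C1-C9 drops to a single bond, C9-C4 rises to a double bond and C4-O2 drops to a single bond.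

The step drawn here, read from left to right, is a [1,5] sigmatropic shift of hydrogen from a methyl group, cis to the carbonyl group, to the oxygen of an enone or enal, giving a dienol.

Now back to the forecaster, who had only these drawings to go on. The forecaster argued that the barrier would come from that shared moment, in which H3-C3 would be weakened and the pi system only partly reorganized. The bromophenyl ring was thought to conjugate with the carbonyl group on one side and with the new carbon-carbon double bond on the other, so its effect on the two ends should roughly balance. The forecaster judged the dienol less stable than the enone because a carbon-oxygen double bond should be worth more than the carbon-carbon double bond it trades for. It reasoned that the step would therefore be uphill and that the transition state should be late. The forecaster expected H3-C3 to be stretched beyond its normal length and H3-O2 to be already fairly short. It guessed a figure for the barrier and a length for each of those two bonds.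

Now we can turn to the calculation. For everything that comes from it, unless the sentence names something else, read every energy as free energy (low modes after Grimme, 1 M) at ωB97M-V/def2-TZVP on geometries from B3LYP-D3(BJ)/def2-SVP in the gas phase and every barrier as measured from the reactant at its lowest located minimum.

The step comes out with a barrier of 28.6 kcal/mol at ωB97M-V/def2-TZVP//B3LYP-D3(BJ)/def2-SVP in the gas phase, in free energy (low modes after Grimme, 1 M), above the reactant at its lowest located minimum. The blind forecast of 32.0 kcal/mol for the barrier in free energy (low modes after Grimme, 1 M) above the reactant at its lowest located minimum at ωB97M-V/def2-TZVP//B3LYP-D3(BJ)/def2-SVP in the gas phase lies 3.4 kcal/mol over the calculated value. The step as a whole carries a 10.0 kcal/mol reaction energy at ωB97M-V/def2-TZVP//B3LYP-D3(BJ)/def2-SVP in the gas phase, in free energy (low modes after Grimme, 1 M), between the reactant and the product, each at its lowest located minimum.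

Next, the saddle point itself, the structure at the top of that climb. It has a single imaginary frequency of 1800i cm-1. Of the stretching of the two forming and breaking bonds in the imaginary mode, H3-O2 makes up 55%. The path has a single stage.

Take the bond that breaks. The path opens with H3-C3 at 1.10 Å at the reactant end of the path and then reaches H3-C3 at 1.39 Å at the transition state. The forecast of 1.40 Å for H3-C3 is 0.01 Å longer than the calculated value and counts as a hit.

Now the bond that forms. It ends the path with H3-O2 at 0.97 Å at the product end of the path, and the structure in between has H3-O2 at 1.25 Å at the transition state. The forecast of 1.24 Å for H3-O2 is 0.01 Å shorter than the calculated value and counts as a hit.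

Lengths are one way of looking at these bonds, and the electrons give us another. For those, the bond orders are of Wiberg's kind, in the IAO basis and the charges are IAO charges, at B3LYP-D3(BJ)/def2-SVP. Along the chain, the saddle point shows C3-C1 with a bond order of 1.38 at the transition state, C1-C9 with a bond order of 1.44 and C9-C4 with a bond order of 1.33. At the oxygen end of the chain stands C4-O2 with a bond order of 1.39.

What about the atoms that take part in the transfer? The migrating atom has 0.16 e on H3 at the reactant end of the path and then 0.27 e on H3 at the transition state. The atom it leaves has -0.39 e on C3 at the reactant end of the path and then -0.45 e on C3 at the transition state. The atom it reaches has -0.44 e on O2 at the reactant end of the path and then -0.44 e on O2 at the transition state.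

That leaves the two bonds to H3 once more, this time by their bond orders. The saddle point has H3-C3 with a bond order of 0.43 and H3-O2 with a bond order of 0.42. How far has each of them come? H3-C3 has covered 55% of the way to its product bond order, and H3-O2 has covered 51% of the way to its product bond order. On average the two forming and breaking bonds stand at 53% of their change in bond order, with a synchronicity of 0.96 at the transition state. H3-C3 and H3-O2 are about equally far along at the transition state.

Where on the path, then, does the saddle point stand? The blind forecast that the transition state would be late does not hold: the saddle point is central.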